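On seeing `C[C@H]1[C@H](C=O)[C@@H:4]2[CH:1]=[CH:7][C@H:3]1[C:2](=O)[O:6]2>>O=[C:2]=[O:6].C[C@H]1[C@H](C=O)[CH:4]=[CH:1][CH:7]=[CH:3]1`, the forecaster thought that the carboxyl bridge would leave the bicyclic lactone as one molecule. As drawn, from left to right, this step is a retro-Diels-Alder loss of carbon dioxide from the bicyclic adduct of a 2-pyrone and an alkene.

The drawn reactant holds a six-membered carbocycle made of C3, C7, C1, C4 and the two ring carbons that bear the aldehyde group and the methyl group. A bridge of C2 and O6 spans C3 and C4, and C2 also carries a carbonyl oxygen. The aldehyde group stands on the ring carbon next to C4, and the methyl group stands on the ring carbon next to C3. C3-C2 and C4-O6 break. C7-C1 drops to a single bond, while C3-C7 and C1-C4 rise to double bonds. O6-C2 rises to a double bond in the carbon dioxide that leaves. The remaining ring is a conjugated cyclohexadiene that keeps both substituents.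

The forecaster reasoned that both bonds would leave through a single transition state. It reasoned that the barrier would be paid in stretching these two sigma bonds partway, and that the new pi bonds would return the energy later. The forecaster mistakenly expected the aldehyde group to conjugate with the alkene growing at C4, though a saturated carbon separates them, and inferred that the bond at C4 should run ahead. The methyl group next to C3 would, on that view, offer no comparable help, and the carbon-carbon bond should be stiffer and less polar. The carbon-oxygen bond should therefore be stretched further than the carbon-carbon bond at the transition state. Both should lie beyond their equilibrium lengths, and neither should yet be severed. The forecaster reasoned that the release of a small molecule would ease the free energy barrier somewhat, and that warm conditions would still be needed. The forecaster concluded that the transition state would be central on the path.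

The account of the computed path opens with the carbon-carbon bond. The calculation starts from C3-C2 measuring 1.53 Å at the reactant end of the path and arrives at C3-C2 measuring 1.77 Å at the transition state. The forecast of 2.20 Å for C3-C2 turned out 0.43 Å too long. The carbon-oxygen bond comes next, with C4-O6 measuring 1.45 Å at the reactant end of the path and C4-O6 measuring 2.18 Å at the transition state. The forecast of 2.28 Å for C4-O6 turned out 0.10 Å too long, which counts as a hit.

The charges are IAO charges and the bond orders are of Wiberg's kind, in the IAO basis, at B3LYP-D3(BJ)/def2-SVP. Around the ring, the optimised structure has a bond order of 1.26 for C3-C7 at the transition state, a bond order of 1.44 for C1-C4 and a bond order of 1.45 for C7-C1. Within the departing fragment it has a bond order of 1.50 for O6-C2. The bond order of C3-C2 at the transition state, 0.61, is larger than that of C4-O6, 0.28. In terms of progress, C3-C2 has covered 36% of the way to its product bond order at the transition state, and C4-O6 has covered 70% of the way to its product bond order. The two breaking bonds have made 53% of their change in bond order on average. The blind forecast that the transition state would be central holds: this is a central transition state. The same structure has a synchronicity of 0.68 at the transition state, and the path has a single stage. The bridge oxygen carries -0.34 e on O6 at the reactant end of the path and -0.44 e on O6 at the transition state.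

The energy of the step remains. Energies are given in free energy (harmonic, 1 atm) at ωB97M-V/def2-TZVP//B3LYP-D3(BJ)/def2-SVP in the gas phase and a barrier is counted from the minimum at the reactant end of the path, unless something else is named. The balance between the two ends is a reaction energy that comes to -11.9 kcal/mol between the minima at the two ends of the path, in free energy (harmonic, 1 atm) at ωB97M-V/def2-TZVP//B3LYP-D3(BJ)/def2-SVP in the gas phase. The climb to the transition state is a barrier that comes to 36.1 kcal/mol above the minimum at the reactant end of the path, in free energy (harmonic, 1 atm) at ωB97M-V/def2-TZVP//B3LYP-D3(BJ)/def2-SVP in the gas phase. The blind forecast of 32.0 kcal/mol for the barrier in free energy (harmonic, 1 atm) above the minimum at the reactant end of the path at ωB97M-V/def2-TZVP//B3LYP-D3(BJ)/def2-SVP in the gas phase turned out 4.1 kcal/mol too low.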